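`CCC[C:3]#[N+:2][CH-:1][C:9](C)=[O:5]`

A propyl group sits on C3, a methyl group and the carbonyl oxygen O5 sit on C9, and one hydrogen sits on C1: `CCC[C:3]#[N+:2][CH-:1][C:9](C)=[O:5]>>CCC[c:3]1[n:2][cH:1][c:9](C)[o:5]1`. As drawn, from left to right, this step is a ring closure of a C-acyl nitrile ylide to an oxazole.

Where do the formal charges stand in the reactant? N2 bears the positive charge and C1 the negative one. N2 is joined to C3 by a triple bond and to C1 by a single bond.

Which bonds change? C3-O5 forms and closes a five-membered ring, and the product carries no formal charges. Written with alternating bonds, the ring has C3-N2 as a double bond in place of the triple bond. C9-O5 drops to a single bond, and C1-C9 rises to a double bond.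

Barriers from the reactant at its lowest located minimum, in electronic energy, in the gas phase, on geometries optimised at B3LYP-D3(BJ)/def2-SVP. -1.4 kcal/mol: by so much this step's barrier moves from B3LYP-D3(BJ)/def2-SVP, 2.8 kcal/mol, to ωB97M-V/def2-TZVP, 1.4 kcal/mol. In its class, 53 steps computed alike, the same change comes to -1.0 kcal/mol in the median and to between -2.0 kcal/mol and -0.1 kcal/mol in eight of ten: this step lies inside that span. The ωB97M-V/def2-TZVP barrier of a next step computed alike is estimated from its B3LYP-D3(BJ)/def2-SVP barrier by adding the class's median, and 1.0 kcal/mol is the allowance: for eight of ten or more of the counted steps the allowance was enough. Left as they are, this step's two barriers are 1.4 kcal/mol apart; the sum with the median, 1.8 kcal/mol, is 0.4 kcal/mol off, within the allowance. This step is itself among the 53 steps counted.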